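Two bonds have to break in `CCO[C:1]1=[CH:3][C@@H:9](c2ccccc2)[N:6]=[N:7][CH2:5]1>>CCO[C:1](/[CH:3]=[CH:9]/c1ccccc1)=[CH2:5].[N:6]#[N:7]`: C9-N6 and C5-N7. The six-membered ring of the reactant carries the ethoxy group on C1 and the phenyl group on C9. No new bond joins atoms that stood apart. What changes besides is the order of bonds already there: C9-C3 rises to a double bond, C1-C5 rises to a double bond, C3-C1 drops to a single bond, and N7-N6 ends up as the triple bond of the departing dinitrogen. The step drawn here, read from left to right, is a retro-Diels-Alder loss of dinitrogen from a 3,6-dihydropyridazine to a diene.

What has to be known about this step? How high is the saddle point between the ring and the two products? How far does that height differ from level to level? And how much energy separates the two sides?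

First, where do the structures come from? The saddle point and the minima on both sides were optimised at B3LYP-D3(BJ)/def2-SVP, and each other level named here is a single point on those structures. Barriers are counted from the reactant at its lowest located minimum; unless something else is named they are given in electronic energy, in the gas phase, at B3LYP-D3(BJ)/def2-SVP. At the geometry's own level, the reactant has to pass a 12.0 kcal/mol barrier in electronic energy above the reactant at its lowest located minimum at B3LYP-D3(BJ)/def2-SVP in the gas phase. What does a second level make of this saddle point? The calculation gives an 11.1 kcal/mol barrier in electronic energy above the reactant at its lowest located minimum at B3LYP/def2-SVP//B3LYP-D3(BJ)/def2-SVP in the gas phase. A third level, with another functional and another basis set, assigns the step a 14.3 kcal/mol barrier in electronic energy above the reactant at its lowest located minimum at M06-2X/6-311+G(d,p)//B3LYP-D3(BJ)/def2-SVP in the gas phase. Keep that functional, change the basis set, and the step has a 14.1 kcal/mol barrier in electronic energy above the reactant at its lowest located minimum at M06-2X/def2-TZVP//B3LYP-D3(BJ)/def2-SVP in the gas phase. The fifth level, another functional on that basis set, brings a 13.6 kcal/mol barrier in electronic energy above the reactant at its lowest located minimum at PBE0-D3(BJ)/def2-TZVP//B3LYP-D3(BJ)/def2-SVP in the gas phase.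

Now the other end of the path: what lies between the reactant and the two products? The geometry's own level has a -37.3 kcal/mol reaction energy in electronic energy between the separate, relaxed molecules of the two sides at B3LYP-D3(BJ)/def2-SVP in the gas phase. The second level assigns the step a -43.6 kcal/mol reaction energy in electronic energy between the separate, relaxed molecules of the two sides at B3LYP/def2-SVP//B3LYP-D3(BJ)/def2-SVP in the gas phase. The pair sharing a functional has a -40.5 kcal/mol reaction energy in electronic energy between the separate, relaxed molecules of the two sides at M06-2X/6-311+G(d,p)//B3LYP-D3(BJ)/def2-SVP in the gas phase and a -42.5 kcal/mol reaction energy in electronic energy between the separate, relaxed molecules of the two sides at M06-2X/def2-TZVP//B3LYP-D3(BJ)/def2-SVP in the gas phase. The fifth level has a -33.8 kcal/mol reaction energy in electronic energy between the separate, relaxed molecules of the two sides at PBE0-D3(BJ)/def2-TZVP//B3LYP-D3(BJ)/def2-SVP in the gas phase.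

How large is each shift of the barrier, level by level? Start with the second level: set against B3LYP-D3(BJ)/def2-SVP, B3LYP/def2-SVP//B3LYP-D3(BJ)/def2-SVP moves the barrier, counted from the reactant at its lowest located minimum, by 0.9 kcal/mol, which counts as about the same, both in electronic energy in the gas phase. And the third? Set against B3LYP-D3(BJ)/def2-SVP, M06-2X/6-311+G(d,p)//B3LYP-D3(BJ)/def2-SVP raises the barrier, counted from the reactant at its lowest located minimum, by 2.3 kcal/mol, both in electronic energy in the gas phase. The fourth level comes next: set against B3LYP-D3(BJ)/def2-SVP, M06-2X/def2-TZVP//B3LYP-D3(BJ)/def2-SVP raises the barrier, counted from the reactant at its lowest located minimum, by 2.1 kcal/mol, both in electronic energy in the gas phase. The fifth remains: set against B3LYP-D3(BJ)/def2-SVP, PBE0-D3(BJ)/def2-TZVP//B3LYP-D3(BJ)/def2-SVP raises the barrier, counted from the reactant at its lowest located minimum, by 1.6 kcal/mol, both in electronic energy in the gas phase.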